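Let us begin at the reactant end of the path, where you have two separate molecules in front of you and every bond stands as drawn. Here is the whole reaction, labels included: `CN(C)C(=O)[CH:5]=[N+:3]=[N-:2].COC[C:7]#[CH:4]>>COC[C:7]1=[CH:4][C@H:5](C(=O)N(C)C)[N:3]=[N:2]1`.

The step drawn here, read from left to right, is a 1,3-dipolar cycloaddition of a diazo compound to an alkyne.

Take the molecule on the left, `CN(C)C(=O)[CH:5]=[N+:3]=[N-:2]`. You see a chain of three atoms, C5, N3 and N2. C5 carries one hydrogen and the dimethylamide group, whose carbonyl carbon bears a nitrogen with two methyl groups. N3 has the formal positive charge, and N2, at the end of the chain, has the formal negative charge.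

Now the partner, `COC[C:7]#[CH:4]`. C4 and C7 share a triple bond. C4 is the terminal carbon with its hydrogen, and C7 carries the methoxymethyl group: a methylene carbon, then an ether oxygen, then a methyl group.

Turn to the right-hand side, `COC[C:7]1=[CH:4][C@H:5](C(=O)N(C)C)[N:3]=[N:2]1`. Two bonds form, C5-C4 and N2-C7. Walk round the new ring and you meet C5, C4, C7, N2 and N3, five atoms in all. C5-N3, drawn double on the left, drops to a single bond, and C4-C7 is drawn triple on the left and double on the right. C5 now has four single bonds, to its hydrogen, the carbonyl carbon, N3 and C4. Both formal charges are gone from the drawing.

Now you can set off along the path, and you need two conventions for that. For everything that comes, unless the sentence names something else, read every energy as electronic energy at B3LYP-D3(BJ)/def2-SVP in the gas phase and every barrier as measured from the complex of the two partners. Also, by bond order is meant the Wiberg bond order in the IAO basis. The path has a single stage.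

Keep your eye on two pairs of atoms, C5 with C4 and N2 with C7. Once 24% of the stretch of the path in which the bonds change lies behind, the electronic energy at B3LYP-D3(BJ)/def2-SVP in the gas phase has come to 16.2 kcal/mol above the complex of the two partners; C5-C4 measures 2.27 Å (bond order 0.24), N2-C7 measures 2.41 Å (0.18).

Where does the transition state lie? The transition state comes at 30% of the stretch of the path in which the bonds change. There the reacting atoms form a ring of five atoms, and the carbonyl group on C5 is s-trans.

How high is it? The calculation gives a 16.7 kcal/mol barrier at B3LYP-D3(BJ)/def2-SVP in the gas phase, in electronic energy, above the complex of the two partners, and beside it stands a 19.5 kcal/mol barrier at ωB97M-V/def2-TZVP//B3LYP-D3(BJ)/def2-SVP in the gas phase, in electronic energy, above the complex of the two partners.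

And how does it rate by the change in bond order? The two forming bonds have made 27% of their change in bond order at the transition state, on average: by that measure (under 40% early, over 60% late) it is early; where it lies on the way, in per cent of the stretch, is another measure.

Go on now to the same two pairs, C5 with C4 and N2 with C7. Once 51% of the stretch of the path in which the bonds change lies behind, the electronic energy at B3LYP-D3(BJ)/def2-SVP in the gas phase has come to 8.8 kcal/mol above the complex of the two partners; C5-C4 measures 1.92 Å (bond order 0.67), N2-C7 measures 2.15 Å (0.51).

The path goes on beyond the point at 51% of that stretch: the energy there is still 55.6 kcal/mol above the minimum at the product end of the path. The step has a reaction energy of -46.8 kcal/mol at B3LYP-D3(BJ)/def2-SVP in the gas phase, in electronic energy, between the minima at the two ends of the path.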